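`C[CH:8]=[N+:2]=[N-:7].FC(F)[C:6]#[CH:5]`

Which atoms make up the ring in this step, and what happens to the bonds there?

The ring of atoms in which the bonds change has five members, C8, N2, N7, C5 and C6, and they come from the two molecules on the left of this reaction: `C[CH:8]=[N+:2]=[N-:7].FC(F)[C:6]#[CH:5]>>C[C@@H:8]1[N:2]=[N:7][CH:5]=[C:6]1C(F)F`.

As drawn, from left to right, this step is a 1,3-dipolar cycloaddition of a diazo compound to an alkyne.

One molecule on the left is diazoethane, a chain of C8, N2 and N7. C8-N2 and N2-N7 are drawn as double bonds, with a formal plus charge on N2 and a formal minus charge on N7. C8 carries a methyl group and one hydrogen. The other molecule is a terminal alkyne with a triple bond between C6 and C5. C6 carries the difluoromethyl group, and C5 carries one hydrogen. On the right stands one molecule, a five-membered ring with no formal charges. The C8-C6 bond and the N7-C5 bond are new, and these two bonds close the ring. C8-N2 drops to a single bond. C6-C5 drops to a double bond. C8 is a stereocentre on the product side, drawn as one configuration.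

In this class two molecules become one; a reaction energy here is the product side's energy less the reactant side's, taken between the separate, relaxed molecules of the two sides; the geometries, the harmonic frequencies and the energies all come from one level, B3LYP-D3(BJ)/def2-SVP in the gas phase; each species counts as an ideal gas at 1 atm, 298.15 K. In electronic energy the reaction energy is -60.9 kcal/mol, in free energy -42.2 kcal/mol: this step's correction comes to +18.7 kcal/mol. Two molecules end as one, so free motion has turned into vibration: the entropy term alone comes to +15.0 kcal/mol; beside the entropy term stands +3.7 kcal/mol of zero-point energy and thermal enthalpy. Class aside, over 22,021 computed steps in which two molecules become one, none larger than 28 non-hydrogen atoms, the corrections centre on a median of +18.1 kcal/mol, with four in five between +16.1 kcal/mol and +19.7 kcal/mol; where no class is known, add 18.1 kcal/mol to the electronic reaction energy and keep a margin of 2.0 kcal/mol. That count is mostly of cycloadditions, though, and a whole class of any kind can lie outside its margin, often at about 15 kcal/mol. Within the class, over 479 counted steps, the correction has its median at +17.6 kcal/mol; +15.8 kcal/mol to +19.3 kcal/mol holds four of five; this step lies inside that range. With the class known, add 17.6 kcal/mol to a further step's electronic reaction energy to get the one in free energy, with a margin of 1.8 kcal/mol, as far as that range reaches from the median; both margins are on the correction between the two kinds of energy, neither on the level's own error. This step by the coarser rule: -42.8 kcal/mol, against -42.2 kcal/mol from the calculation, a gap of 0.6 kcal/mol, inside that rule's margin of 2.0 kcal/mol. Worked with the class's median, -60.9 kcal/mol plus 17.6 kcal/mol comes to -43.3 kcal/mol, 1.1 kcal/mol from the computed -42.2 kcal/mol, inside the class's margin of 1.8 kcal/mol; of the two the rule by the count of molecules lands nearer.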